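What has to be made and what has to be broken in `CS[C:2](=[S:4])[O:5][CH2:6][CH2:9]C[Si](C)(C)C>>CS[C:2]([SH:4])=[O:5].C[Si](C)(C)C[CH:9]=[CH2:6]`? H9-S4 has to form, and H9-C9 and C6-O5 have to break. The step drawn here, read from left to right, is a Chugaev elimination. Read along the drawing: H9 starts on C9 and ends on S4, while O5 parts from C6 and stays on C2. C9-C6 rises to a double bond in the alkene `C=CC[Si](C)(C)C`. In `CS[C:2](=[O:5])[SH:4]`, O5-C2 rises to a double bond and C2-S4 drops to a single bond.

At the saddle point the reacting atoms form a ring of six atoms. That saddle point and the minima on both sides were optimised at B3LYP-D3(BJ)/def2-SVP. What has to be known next is how high the saddle point stands, and a sceptic asks at once whose number that is. Does the height belong to this level alone? What becomes of it in a single point at M06-2X/6-311+G(d,p), and what in a single point at PBE0-D3(BJ)/def2-TZVP?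

Before any number, the terms have to be fixed. Unless something else is named, an energy here is an electronic energy at B3LYP-D3(BJ)/def2-SVP in the gas phase and a barrier is counted from the reactant at its lowest located minimum.

Start with the shifts, one level at a time. Set against B3LYP-D3(BJ)/def2-SVP, M06-2X/6-311+G(d,p)//B3LYP-D3(BJ)/def2-SVP raises the barrier, counted from the reactant at its lowest located minimum, by 6.3 kcal/mol; both barriers are in electronic energy in the gas phase. The other single-point level gets the same test. Set against B3LYP-D3(BJ)/def2-SVP, PBE0-D3(BJ)/def2-TZVP//B3LYP-D3(BJ)/def2-SVP moves the barrier, counted from the reactant at its lowest located minimum, by 0.2 kcal/mol: the two values count as about the same; both barriers are in electronic energy in the gas phase.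

A shift names no height. What are the barriers themselves? On the geometries optimised at B3LYP-D3(BJ)/def2-SVP, the saddle point's and those of the minima on both sides, the barrier in electronic energy above the reactant at its lowest located minimum in the gas phase comes to 40.1 kcal/mol at B3LYP-D3(BJ)/def2-SVP, 46.4 kcal/mol at M06-2X/6-311+G(d,p) and 40.3 kcal/mol at PBE0-D3(BJ)/def2-TZVP.

The barrier is one part of the account of this step; the other is the energy between its two ends. What separates the reactant `CSC(=S)OCCC[Si](C)(C)C` from the two products once they stand apart? The calculation arrives at a reaction energy of 14.4 kcal/mol between the separate, relaxed molecules of the two sides, in electronic energy at B3LYP-D3(BJ)/def2-SVP in the gas phase. The next single point comes to a reaction energy of 14.3 kcal/mol between the separate, relaxed molecules of the two sides, in electronic energy at M06-2X/6-311+G(d,p)//B3LYP-D3(BJ)/def2-SVP in the gas phase. The remaining one yields a reaction energy of 13.0 kcal/mol between the separate, relaxed molecules of the two sides, in electronic energy at PBE0-D3(BJ)/def2-TZVP//B3LYP-D3(BJ)/def2-SVP in the gas phase.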